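What could the forecaster see? Only the drawn structures, the bonds that change, and the question. No energy, no length, no bond order. I start from the same place.

The reactant is `CC(C)(C)O[C:4]([S:8][CH2:1][CH:3]=[CH2:7])=[CH2:6]`. I read it slowly. C4 carries three things: the tert-butoxy oxygen, the sulfur S8, and the terminal methylene C6, drawn as a double bond. S8 is bonded to C1. C1 is a methylene group, linked to C3, and C3 is double-bonded to the terminal C7. So I count the chain: C6, C4, S8, C1, C3, C7. Six atoms, with a double bond at each end.

The product is `CC(C)(C)O[C:4](=[S:8])[CH2:6][CH2:7][CH:3]=[CH2:1]`. Now C6 is joined to C7. S8 is attached only to C4, as a thiocarbonyl. The remaining alkene sits at C1-C3.

I commit to the bond list. C6-C7 forms. S8-C1 breaks. C4-S8 rises to a double bond. C1-C3 rises to a double bond. C6-C4 drops to a single bond. C3-C7 drops to a single bond. The reacting atoms form a ring of six atoms at the transition state, in a chair.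

Now the forecast. The forecaster reasoned that the tert-butoxy group on C4 should act as a donor and should bring the barrier down. It reasoned that the same group should open up the transition state. The forecaster thought that sulfur, being big and polarizable, should make the breaking bond easy to stretch. It therefore expected both reacting distances to be long at the saddle point. The forecaster judged that the new thiocarbonyl should be a weak driving force, so the barrier should not come down dramatically. It expected a moderate reaction energy, and it concluded that the transition state should be central.

That is the reasoning. Now I go through the calculation item by item.

Geometry comes before energy. I take the new carbon-carbon contact. The optimised saddle point has C6-C7 measuring 2.22 Å at the transition state. For scale, the finished bond appears as C6-C7 measuring 1.54 Å at the product end of the path. On this distance, the blind forecast of 2.32 Å for C6-C7 at the transition state came out 0.10 Å too long, which counts as a hit.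

Next the bond to sulfur. It starts as S8-C1 measuring 1.85 Å at the reactant end of the path. The chair structure then shows S8-C1 measuring 2.28 Å at the transition state. The forecast of 2.52 Å for S8-C1 came out 0.24 Å too long.

Now the energy. I need a convention before I quote anything: energies are given in electronic energy at ωB97M-V/def2-TZVP//B3LYP-D3(BJ)/def2-SVP in the gas phase, unless something else is named, and a barrier is counted from the reactant at its lowest located minimum. What does the step give back? I find a reaction energy in electronic energy between the separate, relaxed molecules of the two sides at ωB97M-V/def2-TZVP//B3LYP-D3(BJ)/def2-SVP in the gas phase that comes to -16.4 kcal/mol. How high is the climb? The calculation gives a 23.0 kcal/mol barrier in electronic energy above the reactant at its lowest located minimum at ωB97M-V/def2-TZVP//B3LYP-D3(BJ)/def2-SVP in the gas phase. As for that height, the blind forecast of 26.0 kcal/mol for the barrier in electronic energy above the reactant at its lowest located minimum at ωB97M-V/def2-TZVP//B3LYP-D3(BJ)/def2-SVP in the gas phase came out 3.0 kcal/mol too high.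

One item is left: where the saddle point sits along the change. For that I need bond orders, and a word on what they mean here: charges are IAO charges and bond orders are Wiberg bond orders in the IAO basis, at B3LYP-D3(BJ)/def2-SVP. I take the two sigma bonds in turn. In the calculation, C6-C7 stands at 36% of its change in bond order at the transition state. Likewise, S8-C1 stands at 47% of its change in bond order. Averaged, the two forming and breaking bonds have made 42% of their change in bond order on average. The four pi bonds of the ring show a bond order of 1.28 for C4-S8, a bond order of 1.40 for C1-C3 and a bond order of 1.48 for C6-C4. The remaining one shows a bond order of 1.52 for C3-C7. The six changes come with a synchronicity of 0.87 at the transition state. On the course of it, along the path the bonds change in one stage. Regarding the position of the saddle point, the blind forecast that the transition state would be central holds: this is a central transition state.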